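Bonds to make and bonds to change, read off `N#CC/[CH:4]=[S+:2]/[O-:1].C[C:9]#[C:8]Br>>C[C:9]1=[C:8](Br)[O:1][S:2][C@H:4]1CC#N`: C4-C9 and O1-C8 have to be made, C4-S2 drops to a single bond, C9-C8 drops from a triple to a double bond, and nothing is drawn as broken outright.

As drawn, from left to right, this step is a 1,3-dipolar cycloaddition of a sulfine (a thiocarbonyl oxide) to an alkyne.

Notes on the sulfine. Its reacting unit is a chain of three atoms, O1 on S2 on C4. O1 has S2 as its sole bonded neighbour and carries the formal negative charge. S2 carries the formal positive charge, with a single line to O1 and a double bond to C4. C4 bears one hydrogen and a cyanomethyl group, a methylene carbon joined to the cyano group. No bond of that group is on my list of changes, and the cyano group stays as drawn.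

Notes on the alkyne. It is a neutral molecule with a triple bond between C9 and C8. C9 bears a methyl group and C8 bears a bromine, so neither alkyne carbon has a hydrogen on it.

The pairing as drawn: C4, the carbon end of the sulfine, joins C9, the methyl-bearing alkyne carbon. O1, the oxygen end, joins C8, the bromine-bearing alkyne carbon. At the saddle point the reacting atoms C4, S2, O1, C8 and C9 form a ring of five atoms.

What is new in the product: a neutral five-membered ring with sulfur and oxygen adjacent in it, and no formal charges left. O1 now bridges S2 and C8, and S2 has two single bonds, one to O1 and one to C4. C4 now bears S2, C9, the hydrogen and the cyanomethyl group, and is drawn as a stereocentre. C8 keeps its bromine and C9 keeps its methyl group, on the ring's one double bond.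

In this class two molecules meet at the saddle point; level, geometries and harmonic frequencies: B3LYP-D3(BJ)/def2-SVP; ideal gases, 298.15 K, 1 atm each; barriers count from the separated molecules. The Gibbs free energy of activation is the electronic barrier plus the changes in zero-point energy and thermal enthalpy, plus the entropy term, which is minus the temperature times the change in entropy. A correction of +12.7 kcal/mol leads from 13.2 kcal/mol in electronic energy to 25.9 kcal/mol in free energy. By itself the entropy term is +12.2 kcal/mol: two molecules that moved freely are one unit at the saddle point, and that motion is now vibration. Over 615 counted reactions of the class: a median of +13.8 kcal/mol, +12.6 kcal/mol to +15.3 kcal/mol for four in five; here it lies inside that range. For a further reaction of the class: its electronic barrier plus 13.8 kcal/mol, margin 1.5 kcal/mol: enough in at least four of five counted reactions. For this reaction the sum is 27.0 kcal/mol, the computed barrier 25.9 kcal/mol: a gap of 1.1 kcal/mol, inside the margin. The def2-SVP basis is too small for the bonds of oxidised sulfur. B3LYP-D3(BJ)/def2-SVP puts this step's electronic barrier too low: on the same geometries ωB97M-V/def2-TZVP gives 23.5 kcal/mol.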